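What barrier stands on the step `C[CH:8](C)[C:5](C)(C)[NH:2][CH3:1]>>C[C-:5](C)[NH+:2]=[CH2:1].C[CH2:8]C`, in which C8-H1 has to be made while C5-C8 and C1-H1 have to be broken? A carbon-hydrogen bond forms, a carbon-carbon bond breaks, a carbon-hydrogen bond breaks and a carbon-nitrogen single bond becomes a double bond: this pattern the step shares with the other members of its class, steps that start from one molecule, all from two public data sets, all recomputed at one level. The sorting looks at the changing bonds and at which of them share an atom, at nothing beyond in the molecule; the members hold up to 10 non-hydrogen atoms. The reactant is a secondary amine. N2 carries one hydrogen and two carbon substituents: the methyl group C1, which holds H1 among its three hydrogens, and the quaternary carbon C5. Beside N2, C5 bears two methyl groups and C8, and C8 is a methine carbon with two methyl groups of its own and one hydrogen. The reacting atoms lie along one chain of bonds, H1 on C1, C1 on N2, N2 on C5 and C5 on C8, and the two ends of that chain, H1 and C8, become bonded. C5-C8 breaks, and one molecule becomes two. C1-H1 breaks as well, and the new C8-H1 bond completes propane, `C[CH2:8]C`, with C8 between its two methyl groups. The other product is `[CH2:1]=[NH+:2][C-:5](C)C`, an azomethine ylide as drawn: C1 is a methylene end with a double bond to N2, N2 carries a formal positive charge and one hydrogen, and C5 carries a formal negative charge beside its two methyl groups. The two barriers told here count from the minimum at the reactant end of the path; in this class one molecule passes through the saddle point; all at B3LYP-D3(BJ)/def2-SVP, geometries and harmonic frequencies too, as an ideal gas at 298.15 K and 1 atm. To the electronic barrier are added the changes in zero-point energy and thermal enthalpy and the entropy term, which is minus the temperature times the change in entropy. In free energy the barrier of this step reads 63.2 kcal/mol, in electronic energy 70.3 kcal/mol: they differ by the correction, -7.1 kcal/mol. By itself the entropy term is -2.0 kcal/mol: on one molecule's way to the saddle point, translation and nearly all rotation stay as they were. 69 steps of the class are counted: their median correction is -6.3 kcal/mol, and four of five run from -7.3 kcal/mol to -4.1 kcal/mol; this step's correction lies inside that range. To estimate a further step of this class, take 6.3 kcal/mol off its electronic barrier and expect to be within 2.2 kcal/mol, as for at least four in five counted steps. Tried on this step: 70.3 kcal/mol with 6.3 kcal/mol taken off comes to 64.0 kcal/mol; the calculation gives 63.2 kcal/mol: 0.8 kcal/mol off, inside the margin. B3LYP-D3(BJ)/def2-SVP puts this step's electronic barrier too low: on the same geometries ωB97M-V/def2-TZVP gives 79.8 kcal/mol.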